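`O=[C:8]1[CH2:1][CH:3]=[C:6](c2ncco2)[C@H:2](c2ccccc2)[O:7]1`

Let us begin with what we can read off the ring on the board. The pyranone ring has six atoms. C2 carries a phenyl ring and one hydrogen, and it is bonded to the ring oxygen O7. Its neighbour C6 carries an oxazole ring and is double-bonded to C3. C1 is a plain methylene group, sitting between C3 and C8. C8 is the carbonyl carbon of the ring ester, bonded to O7 on its other side.

We write the step out in full: `O=[C:8]1[CH2:1][CH:3]=[C:6](c2ncco2)[C@H:2](c2ccccc2)[O:7]1>>O=[C:8]=[O:7].c1ccc(/[CH:2]=[C:6](\c2ncco2)[CH:3]=[CH2:1])cc1`.

As drawn, from left to right, this step is a retro-hetero-Diels-Alder loss of carbon dioxide from a 3,6-dihydro-2-pyranone to a diene.

Now we go through the labels and see which bonds are involved. C1-C8 breaks and C2-O7 breaks, so two ring bonds are cut. C1-C3 rises to a double bond and C6-C2 rises to a double bond, while C3-C6 drops to a single bond. O7-C8 rises to a double bond in the carbon dioxide. In the diene, C1 is the methylene end, C6 bears the oxazole ring and C2 bears the phenyl ring.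

What should happen, going by the structures alone? The forecaster reasoned that both ring bonds would be cut in one event through a single transition state. One would expect no intermediate along the way.

The forecaster thought the two bonds would still break unevenly. Loosening C2-O7 should build benzylic character at C2, and the phenyl ring should delocalise it. O7 should readily take up electron density on the departing carboxyl unit. Breaking C1-C8 would leave a plain methylene carbon with no such stabilisation, so C2-O7 was expected to run ahead of C1-C8 on the way to the saddle point.

The forecaster argued that the oxazole and the phenyl ring would conjugate with the emerging diene. That conjugation should favour the product side, and the forecaster mistakenly took it to pull the saddle point that way, so the transition state was expected to be late; by the Hammond postulate, a more stable product moves the saddle point toward the reactant.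

Two strong sigma bonds would have to lengthen before the gain of carbon dioxide and diene conjugation could pay the energy back. The forecaster guessed a definite figure for the barrier from that cost.

Now we turn to the calculation, and one convention goes on the board: the level is B3LYP-D3(BJ)/def2-SVP in the gas phase and the energies are given in electronic energy, unless something else is named; a barrier is counted from the minimum at the reactant end of the path. For the bonds, charges are IAO charges and bond orders are Wiberg bond orders in the IAO basis.

From here on we keep our eyes on the two ring bonds that must break, C1-C8 and C2-O7, and on the energy beside them. At 1% of the stretch of the path in which the bonds change the electronic energy at B3LYP-D3(BJ)/def2-SVP in the gas phase is 13.9 kcal/mol above the minimum at the reactant end of the path, with C1-C8 at 1.52 Å (bond order 0.94), C2-O7 at 1.57 Å (0.83).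

Next we go to the top of the climb. Where does the transition state lie? The transition state comes at 55% of the stretch of the path in which the bonds change. The blind forecast that the transition state would be late does not hold: judged by how far the bond changes have come, the transition state is central.

What do our two bonds look like at that saddle? At 55% of the stretch of the path in which the bonds change the electronic energy at B3LYP-D3(BJ)/def2-SVP in the gas phase is 35.3 kcal/mol above the minimum at the reactant end of the path, with C1-C8 at 1.75 Å (bond order 0.63), C2-O7 at 2.22 Å (0.25).

How high is it? The climb to that saddle comes out as a barrier of 35.3 kcal/mol in electronic energy above the minimum at the reactant end of the path at B3LYP-D3(BJ)/def2-SVP in the gas phase. Beside it stands a barrier of 41.9 kcal/mol in electronic energy above the minimum at the reactant end of the path at ωB97M-V/def2-TZVP//B3LYP-D3(BJ)/def2-SVP in the gas phase. The blind forecast of 38.0 kcal/mol for the barrier in electronic energy above the minimum at the reactant end of the path at B3LYP-D3(BJ)/def2-SVP in the gas phase came out 2.7 kcal/mol too high.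

Do C1-C8 and C2-O7 change together or one after the other? C2-O7 is half changed at 40% of the stretch of the path in which the bonds change, and C1-C8 is half changed at 63% of that stretch. At the transition state, C1-C8 is less advanced than C2-O7. The blind forecast that C2-O7 would change before C1-C8 along the path holds: along the path C2-O7 changes before C1-C8.

And what of the path as a whole? The forecast that the path would run in one stage holds: the path runs in one stage.

On the other side of the saddle we look at C1-C8 and C2-O7 once more. At 98% of the stretch of the path in which the bonds change the electronic energy at B3LYP-D3(BJ)/def2-SVP in the gas phase is 17.2 kcal/mol above the minimum at the reactant end of the path, with C1-C8 at 2.37 Å (bond order 0.08), C2-O7 at 2.45 Å (0.03). At 98% of that stretch the path is not yet at its end: the energy there lies 18.4 kcal/mol above the minimum at the product end of the path. The calculation finds a reaction energy of -1.2 kcal/mol in electronic energy between the minima at the two ends of the path at B3LYP-D3(BJ)/def2-SVP in the gas phase.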